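Exam question: which bonds change in the step `COC(=O)C[N-:7]/[N+:5](C)=[N:6]/C.C[CH:3]=[CH2:4]>>COC(=O)C[N:7]1[N:5](C)[N:6](C)[CH2:4][C@@H:3]1C`, and what is its barrier?

In `COC(=O)C[N-:7]/[N+:5](C)=[N:6]/C`, N5 and N6 each carry a methyl group, and N7 carries a methylene group joined to the carbonyl carbon of a methyl ester. In propene, `C[CH:3]=[CH2:4]`, C3 carries a methyl group and one hydrogen, and C4 is a methylene end with two hydrogens. As drawn, from left to right, this step is a 1,3-dipolar cycloaddition of an azimine to an alkene.

The azimine is the chain N7, N5, N6. As drawn, N7 bears the formal negative charge and N5 the formal positive charge. N5 is joined to N7 by a single bond and to N6 by a double bond. The alkene is the double bond between C3 and C4. The ends of the chain meet the alkene carbons: N6 meets the methylene end C4, and N7 meets C3, the carbon with the methyl group. N6-C4 forms and N7-C3 forms in the same step. N6-N5 drops to a single bond, and C4-C3 drops to a single bond. N5-N7 is drawn as a single bond on both sides of the arrow. At the saddle point the reacting atoms form a ring of five atoms, and the shape is exo.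

The product, `COC(=O)C[N:7]1[C@@H:3](C)[CH2:4][N:6](C)[N:5]1C`, has a new saturated ring of three nitrogens and two carbons and carries no formal charge. N7 now bears its methylene group, N5 and C3, N6 bears its methyl group, N5 and C4, and C3 is a stereocentre as drawn.

Electronic energies in the gas phase, barriers from the separated molecules; both levels on geometries from B3LYP-D3(BJ)/def2-SVP. This step's barrier reads 19.5 kcal/mol at B3LYP-D3(BJ)/def2-SVP and 23.6 kcal/mol at B3LYP-D3(BJ)/def2-TZVP, a move by +4.1 kcal/mol. Eight of ten of the 154 steps of its class computed alike show a move between +4.5 kcal/mol and +7.8 kcal/mol, with a median of +6.4 kcal/mol: this step lies under the lower end of that span. The barrier at B3LYP-D3(BJ)/def2-SVP with the class's median added came within 1.9 kcal/mol of the barrier at B3LYP-D3(BJ)/def2-TZVP in eight of ten or more of these steps: allow for as much on a next step of the class. On this step itself 19.5 kcal/mol with the median added gives 25.9 kcal/mol, 2.3 kcal/mol from the 23.6 kcal/mol at B3LYP-D3(BJ)/def2-TZVP: outside that allowance.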